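The bonds to be made and broken can be read from the drawn reaction: `[CH:1]#[N+:2][CH2-:8].Fc1c(F)c(F)c([C:7]#[CH:9])c(F)c1F>>Fc1c(F)c(F)c([C:7]2=[CH:9][CH:1]=[N:2][CH2:8]2)c(F)c1F`.

As drawn, from left to right, this step is a 1,3-dipolar cycloaddition of a nitrile ylide to an alkyne.

Two new bonds have to be made, C1-C9 and C8-C7, and neither exists on the left. No pair of atoms bonded on the left comes apart on the right; the change in the old bonds lies in their multiple bonding. The left side holds two separate molecules. The ylide, `[CH:1]#[N+:2][CH2-:8]`, is a chain of three heavy atoms: C1, N2 and C8. C1 is a carbon with one hydrogen, tied to N2 by a triple bond. N2 carries a formal positive charge, and C8, a methylene end, carries a formal negative charge. The alkyne, `[CH:9]#[C:7]c1c(F)c(F)c(F)c(F)c1F`, has a terminal carbon, C9, with one hydrogen, and an inner carbon, C7, bearing a benzene ring with fluorine on each of its five open positions. The two ends of the ylide are joined to the two alkyne carbons: C1 to C9, the carbon with the hydrogen, and C8 to C7, the carbon with the fluorinated ring. The right side holds one neutral molecule, `Fc1c(F)c(F)c([C:7]2=[CH:9][CH:1]=[N:2][CH2:8]2)c(F)c1F`, with no formal charges. C9-C7, a triple bond on the left, is a double bond on the right, and the carbon-nitrogen triple bond of the ylide is a double bond between C1 and N2. The new ring in this molecule is five-membered, with four carbons and one nitrogen.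

Both reaction energies are taken between the separate, relaxed molecules of the two sides, the reactant side's energy being taken off the product side's; everything here is at B3LYP-D3(BJ)/def2-SVP in the gas phase, the geometries and harmonic frequencies too; throughout this class two molecules become one. A correction of +6.4 kcal/mol leads from this step's reaction energy of -95.5 kcal/mol in electronic energy to -89.1 kcal/mol with zero-point energy. The correction is a change in zero-point energy, the energy that every vibration keeps even at absolute zero: one molecule made from two has more vibrations than the two had together. Class aside, over 22,029 computed steps in which two molecules become one, none larger than 28 non-hydrogen atoms, +4.5 kcal/mol is the median correction, and from +3.4 kcal/mol to +5.6 kcal/mol lie four in five; for a similar step of a class not counted here: add 4.5 kcal/mol to its electronic reaction energy; margin 1.1 kcal/mol. That count is mostly of cycloadditions, though, and a whole class of any kind can lie outside its margin. +5.7 kcal/mol is the median correction of 296 counted steps of this one class; four in five of them lie from +5.4 kcal/mol to +6.4 kcal/mol; the step told here stands at the upper end of that range. The finer rule puts the reaction energy with zero-point energy of a further step of the class at its electronic reaction energy plus 5.7 kcal/mol, margin 0.7 kcal/mol, that range's farthest reach from its median; both margins are on the correction between the two kinds of energy, neither on the level's own error. For this step the count of molecules alone leads to -91.0 kcal/mol, the calculation to -89.1 kcal/mol: a gap of 1.9 kcal/mol, outside the count's margin of 1.1 kcal/mol. With the class's median instead, -95.5 kcal/mol plus 5.7 kcal/mol makes -89.8 kcal/mol, 0.7 kcal/mol away from the computed -89.1 kcal/mol, inside the class's margin of 0.7 kcal/mol; on this step the class's rule is the closer of the two.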